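The bonds to be made and broken in `C[C:2](CC1CC1)([CH3:5])[N+:1](C)(C)[O-:3]>>C[C:2](CC1CC1)=[CH2:5].C[N:1](C)[OH:3]` are H5-O3, which forms, and H5-C5 and C2-N1, which break.

The step drawn here, read from left to right, is a Cope elimination.

What is the molecule on the left? It is an amine oxide, neutral overall and with two formal charges: N1 bears a formal plus charge, and O3, bonded to N1 alone, bears a formal minus charge. Beside O3, the substituents on N1 are two methyl groups and C2.

What sits at C2? Its four partners are N1, C5, an unlabelled methyl group and a methylene group, and it bears no hydrogen. C5 is a methyl carbon, and H5 is one of its three hydrogens. The methylene group carries a cyclopropyl ring, three carbons in all.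

What stands on the right? There are two molecules. The first, `[CH2:5]=[C:2](C)CC1CC1`, is an alkene: C5-C2 rises to a double bond, C5 is now a terminal methylene, and N1 is gone from C2. The second, `C[N:1](C)[OH:3]`, is dimethylhydroxylamine: H5 passes from C5 to O3, which makes a hydroxyl group on N1, and neither N1 nor O3 carries a formal charge.

Reaction energies are differences between the separate, relaxed molecules of the two sides; both levels are run on one set of geometries, from B3LYP-D3(BJ)/def2-SVP; the energies are electronic, in the gas phase.

The reaction energy of this step is 3.8 kcal/mol at B3LYP-D3(BJ)/def2-SVP, 0.4 kcal/mol at B3LYP-D3(BJ)/def2-TZVP; the shift is -3.4 kcal/mol.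

Over 81 counted steps of this class, the shift has a median of -3.1 kcal/mol, eight of ten from -4.4 kcal/mol to -2.0 kcal/mol; this step is not among those counted; it lies inside that span.

Given a further step of the class, the class's rule gives that step's reaction energy at B3LYP-D3(BJ)/def2-TZVP as the one at B3LYP-D3(BJ)/def2-SVP less 3.1 kcal/mol, usually to within 1.3 kcal/mol, as far as that span reaches from the median; the margin tells how well the one level can stand in for the other in this class, not how accurate either is.

Applied to this step, the rule turns 3.8 kcal/mol into 0.7 kcal/mol (less 3.1 kcal/mol), where B3LYP-D3(BJ)/def2-TZVP gives 0.4 kcal/mol, a gap of 0.3 kcal/mol, inside the margin; the rule aside, 3.4 kcal/mol separates the value at B3LYP-D3(BJ)/def2-SVP from the value at B3LYP-D3(BJ)/def2-TZVP.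

How often such an estimate holds was counted on some computed cases of the class; for further cases it may hold less often.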